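In `[H]/[C-:7]=[N+:2]1/N(O)C[C:6]1=C>>C=[C:6]1CN(O)[N:2]=[CH:7]1`, C6-C7 has to be made and C6-N2 has to be broken. A class here gathers steps in which the same bonds change; in this step a carbon-carbon bond forms and a carbon-nitrogen bond breaks; its fellow members are steps that start from one molecule, from a public data set, recomputed here. In the steps of one class the same bonds change and the same ones share an atom; the members have at most 10 non-hydrogen atoms. The reactant is a four-membered ring of N2, a second nitrogen, a saturated carbon with two hydrogens, and C6. N2 is bonded directly to that second nitrogen, which bears a hydroxy group. N2 carries a formal positive charge and holds a double bond to C7, which lies outside the ring. C7 bears one hydrogen and a formal negative charge, with no further bond. C6, the other end of the bond that breaks, is bonded to N2 and to the saturated ring carbon, and it carries a terminal methylene group through a double bond. C6 and C7 are both bonded to N2 in the reactant, one atom apart, with N2 between them. The new C6-C7 bond closes a five-membered ring in the product, with C7 now inside it. In that ring C7 bears its hydrogen and a double bond to N2, both formal charges are gone, and N2 is bonded to C7 and the second nitrogen alone; C6 bears C7, the saturated ring carbon and its methylene group. In this class one molecule passes through the saddle point; its barriers here are measured from the minimum at the reactant end of the path, at B3LYP-D3(BJ)/def2-SVP, on that level's own geometries and harmonic frequencies, the gas ideal at 1 atm, 298.15 K. A Gibbs free energy of activation adds to the electronic barrier the changes in zero-point energy, thermal enthalpy and, times minus the temperature, entropy. -1.3 kcal/mol: that is the correction of this step, whose barrier is 47.9 kcal/mol in electronic energy and 46.6 kcal/mol in free energy. -1.6 kcal/mol is the median correction over 135 of the class's steps, and -3.1 kcal/mol to -0.2 kcal/mol holds four in five of them; the step told here lies inside that range. To estimate a further step of this class, take 1.6 kcal/mol off its electronic barrier and expect to be within 1.5 kcal/mol, as for at least four in five counted steps. For this step the median correction gives 46.3 kcal/mol, the computed barrier 46.6 kcal/mol: a gap of 0.3 kcal/mol, inside the margin.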